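The bonds to make and break, by atom label, can be read from `FC(F)(F)[C@@H:3]([F:7])[CH2:4][SiH3:9]>>[F:7][SiH3:9].FC(F)(F)[CH:3]=[CH2:4]`: Si9-F7 forms, while Si9-C4 and C3-F7 break. As drawn, from left to right, this step is a four-centre beta-elimination of a 2-substituted ethylsilane. The starting material is built on a three-carbon chain with a silyl group at one end. C3 is the middle carbon of that chain and a stereocentre, and it carries one hydrogen, F7 and a trifluoromethyl group. C4 is the methylene carbon bonded to C3, and it carries the silyl group, whose silicon, Si9, has three hydrogens of its own. F7 and Si9 stand on neighbouring carbons. The product side has two separate molecules. One is a small silane, Si9 with three hydrogens and F7, the fluorine that passes from C3 to silicon. The other is an alkene with a trifluoromethyl group on C3, in which C4-C3 rises to a double bond and C4 is the methylene end. One set of geometries, optimised at B3LYP-D3(BJ)/def2-SVP, serves both levels; electronic energies in the gas phase are used throughout; reaction energies are differences between the separate, relaxed molecules of the two sides. The reaction energy of this step is -11.4 kcal/mol at B3LYP/def2-SVP, -7.4 kcal/mol at B3LYP-D3(BJ)/def2-SVP; the shift is +4.0 kcal/mol. In this class, with 158 steps counted, the shift has a median of +5.8 kcal/mol, eight of ten from +4.3 kcal/mol to +7.7 kcal/mol; this step, one of those counted, lies under that span. As to a further step of the class, add 5.8 kcal/mol to its reaction energy at B3LYP/def2-SVP to estimate the one at B3LYP-D3(BJ)/def2-SVP, with a margin of 1.9 kcal/mol, that span's farthest reach from its median; the margin is on the shift between the two levels alone, not on how accurate either level is. On this step: -11.4 kcal/mol plus 5.8 kcal/mol gives -5.6 kcal/mol, where B3LYP-D3(BJ)/def2-SVP gives -7.4 kcal/mol, a gap of 1.8 kcal/mol, inside the margin; since the margin is the span's longer side, a step beyond the end nearer the median can still lie inside it.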